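`Brc1ccc([C:3](=[CH2:7])[N-:5][N+:8]#[C:1]c2ccccc2)cc1>>Brc1ccc([C:3]2=[N:5][N:8]=[C:1](c3ccccc3)[CH2:7]2)cc1`

`FC(F)[C:3](=[CH2:7])[N-:5][N+:8]#[C:1]c1ccccc1>>FC(F)[C:3]1=[N:5][N:8]=[C:1](c2ccccc2)[CH2:7]1`

Taken from left to right as drawn, each of the two reactions is a 1,5-electrocyclisation of an N-vinyl nitrile imine.

The 4-bromophenyl member and the difluoromethyl member share one open chain of five atoms, C7, C3, N5, N8 and C1, with a phenyl ring on C1. On the left-hand side of each reaction, C7 is a methylene end, double-bonded to C3. C3 is singly bonded to N5, which carries a negative charge. N5 is bonded to N8, which carries a positive charge, and N8 is triple-bonded to C1. On the right-hand side of each reaction stands a neutral molecule with a five-membered ring that holds two neighbouring nitrogens. That ring closes through one new bond, C1-C7, which the left-hand side lacks. No bond between the labelled atoms is gone. As drawn, C3-C7 drops to a single bond, N5-C3 rises to a double bond, and C1-N8 is triple on the left and double on the right. Both formal charges are gone from the right-hand side. The one group that is changed stands on C3 on both sides of the arrow, and C3 is an atom whose bonds change. In the 4-bromophenyl member that group is a benzene ring joined to C3 through one ring carbon, with the bromine on the ring carbon opposite. In the difluoromethyl member it is a single carbon joined to C3, bearing two fluorines and one hydrogen.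

One definition serves both members: right-hand side less left-hand side, taken between the reactant and the product, each at its lowest located minimum; neither kind of energy has structures of its own: structures and harmonic frequencies are those of B3LYP-D3(BJ)/def2-SVP; lower means further towards the negative; at 1.0 kcal/mol or less apart, two reaction energies are too close to call; only the kind of energy changes; level and medium stay B3LYP-D3(BJ)/def2-SVP and the gas phase; each free energy is that of ideal gases at 1 atm and 298.15 K.

In electronic energy the 4-bromophenyl member shows a reaction energy of -42.1 kcal/mol, the difluoromethyl member one of -38.7 kcal/mol, so that the 4-bromophenyl member lies 3.4 kcal/mol lower.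

In free energy, -37.4 kcal/mol is computed as the reaction energy of the 4-bromophenyl member, -35.1 kcal/mol as that of the difluoromethyl member: a difference of 2.3 kcal/mol, and the 4-bromophenyl member lies lower.

The difference, the difluoromethyl member's reaction energy less the 4-bromophenyl member's, is itself a reaction energy: that of a formal exchange, the difluoromethyl member's reaction run forwards and the 4-bromophenyl member's run backwards.

From electronic energy to free energy, +4.7 kcal/mol is the shift of the 4-bromophenyl member's reaction energy and +3.6 kcal/mol that of the difluoromethyl member's; with its sign, the difference is +3.4 kcal/mol before and +2.3 kcal/mol after the change, 1.1 kcal/mol apart.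

In this class, where 86 pairs of 59 reactions are counted, 0.3 kcal/mol is the median size of a difference's change, 3.6 kcal/mol that of a reaction energy's shift; in eight pairs out of ten the change is 0.7 kcal/mol or less; 54 pairs can be ranked in electronic energy, and in free energy the ranking is unchanged in 49, reversed in none and lost, as too close, in 5; this pair is one of the pairs counted for the class.

If a pair is a new one of this class, no correction is applied: the difference in electronic energy is taken over in free energy, and eight times out of ten that misses by 0.7 kcal/mol or less; of the 54 ranked pairs the ranking survives in 49; for a single reaction energy the median shift is 3.6 kcal/mol: at least twice a difference's 0.3 kcal/mol; agreement between the two settings is counted; the accuracy of the harmonic treatment is a separate matter.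

In this pair the difference changes by 1.1 kcal/mol, outside the rule's 0.7 kcal/mol; the 4-bromophenyl member stays the lower member, in electronic energy and in free energy.

How often such an estimate holds was counted on some computed cases of the class; for further cases it may hold less often.

On the same geometries the more reliable ωB97M-V/def2-TZVP gives electronic reaction energies of -52.3 kcal/mol for the 4-bromophenyl member and -50.5 kcal/mol for the difluoromethyl member. In free energy, by the same corrections as above, they become -47.6 kcal/mol for the 4-bromophenyl member and -46.9 kcal/mol for the difluoromethyl member, so there the two reaction energies are too close to rank.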